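Which bonds change in the reaction `CC(=O)[C:8]1=[C:1](C)[N:9](C)[C:3](=[O:4])[C:5]1=[O:7]>>CC(=O)[C:8](/[C:1](C)=[N:9]/C)=[C:5]=[O:7].[C-:3]#[O+:4]`, and where does this step stand in its class? The step drawn here, read from left to right, is a loss of carbon monoxide from a pyrrole-2,3-dione to an imidoylketene. N9 carries a methyl group and is bonded in the five-membered ring to C1 and C3. C3 is a carbonyl carbon, double-bonded to O4, with N9 and C5 as its ring neighbours. C5 is a second carbonyl carbon, double-bonded to O7, and is bonded to C8. C8 carries the acetyl group, and C1, joined to C8 by the ring's double bond, carries a methyl group. On the product side the ring is open: N9-C3 breaks and C3-C5 breaks. C3 leaves with O4 as carbon monoxide, `[C-:3]#[O+:4]`, in which C3-O4 rises to a triple bond, with a formal negative charge on C3 and a formal positive charge on O4. No bond joins two atoms that were apart in the reactant. The other product is the open-chain imidoylketene `C/[N:9]=[C:1](\C)[C:8](=[C:5]=[O:7])C(C)=O`. In it N9-C1 rises to a double bond, the imine of the product. C8-C1 drops to a single bond, and C5-C8 rises to a double bond. C5 now has double bonds to both C8 and O7. The comparison is of electronic energies in the gas phase; a reaction energy is the difference between the separate, relaxed molecules of the two sides; one set of geometries, optimised at B3LYP-D3(BJ)/def2-SVP, serves both levels. From B3LYP-D3(BJ)/def2-SVP to ωB97M-V/def2-TZVP this step's reaction energy goes from 45.1 kcal/mol to 34.0 kcal/mol; the shift is -11.1 kcal/mol. Over 226 counted steps of this class, the shift has a median of -10.5 kcal/mol, eight of ten from -11.2 kcal/mol to -9.6 kcal/mol; among those counted, this step lies inside that span. As to a further step of the class, the estimate of the reaction energy at ωB97M-V/def2-TZVP is the value at B3LYP-D3(BJ)/def2-SVP less 10.5 kcal/mol, with a margin of 0.9 kcal/mol (how far the span above reaches from its median); such a margin covers the move from one level to the other and says nothing of the error left at the second. This step by the rule: 45.1 kcal/mol less 10.5 kcal/mol comes to 34.6 kcal/mol, against 34.0 kcal/mol at ωB97M-V/def2-TZVP; 0.6 kcal/mol apart, inside the margin.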